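Start with the bonds in `C/[N+:1]([O-:7])=[CH:6]/C#N.C1CC[C:9](=[S:3])C1>>C[N:1]1[O:7][C:9]2(CCCC2)[S:3][C@H:6]1C#N`: C6-S3 and O7-C9 are the two that form. C6-N1 drops to a single bond, and S3-C9 drops to a single bond. The thiocarbonyl sulfur S3 ends up on C6, the carbon that carries the cyano group and a hydrogen, and the oxygen O7 ends up on C9. The atoms N1, O7, C9, S3 and C6 make up a new ring of five atoms, and C9 is shared between that ring and the old cyclopentane ring. The plus charge on N1 and the minus charge on O7 are gone in the product.

The step drawn here, read from left to right, is a 1,3-dipolar cycloaddition of a nitrone to a thiocarbonyl group.

As a synthetic chemist I want one number for how hard this step is, yet the same saddle point can be quoted in several ways. How high is the climb? Does the count start from the two separate molecules, or from the two held in a complex? Which kind of energy is being quoted, and what happens to the figure from one kind to the next?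

The level is ωB97M-V/def2-TZVP//B3LYP-D3(BJ)/def2-SVP in the gas phase and the energies are given in electronic energy, unless something else is named; a barrier is counted from the separated molecules. This step has a barrier in electronic energy above the separated molecules at ωB97M-V/def2-TZVP//B3LYP-D3(BJ)/def2-SVP in the gas phase that comes to 1.6 kcal/mol.

Now move the zero. The same saddle point has a barrier in electronic energy above the complex of the two partners at ωB97M-V/def2-TZVP//B3LYP-D3(BJ)/def2-SVP in the gas phase that comes to 10.8 kcal/mol.

Real molecules vibrate, and the next question is what that does to the figure. Zero-point motion comes in, and the step then has a barrier in electronic energy with zero-point energy above the separated molecules at ωB97M-V/def2-TZVP//B3LYP-D3(BJ)/def2-SVP in the gas phase that comes to 3.0 kcal/mol.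

The enthalpy of activation is the difference in heat content between the transition state and the starting molecules at a given temperature. Here the climb stands at a barrier in enthalpy above the separated molecules at ωB97M-V/def2-TZVP//B3LYP-D3(BJ)/def2-SVP in the gas phase that comes to 2.5 kcal/mol.

The harmonic treatment gives a barrier in free energy (harmonic, 1 atm) above the separated molecules at ωB97M-V/def2-TZVP//B3LYP-D3(BJ)/def2-SVP in the gas phase that comes to 16.3 kcal/mol. The same comparison can be made with the cheaper functional and basis set alone. Going from electronic energy to free energy (harmonic, 1 atm) at B3LYP-D3(BJ)/def2-SVP in the gas phase raises the barrier, counted from the separated molecules, by 14.7 kcal/mol.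

What about the low modes? Treated after Grimme, they give a barrier in free energy (low modes after Grimme, 1 atm) above the separated molecules at ωB97M-V/def2-TZVP//B3LYP-D3(BJ)/def2-SVP in the gas phase that comes to 16.6 kcal/mol.

The standard state is the last thing to change. The harmonic count now gives a barrier in free energy (harmonic, 1 M) above the separated molecules at ωB97M-V/def2-TZVP//B3LYP-D3(BJ)/def2-SVP in the gas phase that comes to 14.4 kcal/mol. With the Grimme treatment the step has a barrier in free energy (low modes after Grimme, 1 M) above the separated molecules at ωB97M-V/def2-TZVP//B3LYP-D3(BJ)/def2-SVP in the gas phase that comes to 14.7 kcal/mol.

Where does the step lead? The path has a -9.4 kcal/mol reaction energy in electronic energy between the minima at the two ends of the path at B3LYP-D3(BJ)/def2-SVP in the gas phase. It also has a -17.8 kcal/mol reaction energy in electronic energy between the minima at the two ends of the path at ωB97M-V/def2-TZVP//B3LYP-D3(BJ)/def2-SVP in the gas phase.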